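At the reactant end of the path, the two molecules keep every bond as drawn on the left of this reaction: `C[N:3]=[N+:2]=[N-:6].CC(=O)OCC[C:4]#[CH:8]>>CC(=O)OCC[c:4]1[n:6][n:2][n:3](C)[cH:8]1`. The step drawn here, read from left to right, is a 1,3-dipolar cycloaddition of an azide to an alkyne.

The azide `C[N:3]=[N+:2]=[N-:6]` is a chain of three nitrogen atoms, N3, N2 and N6, with a methyl group on N3, a formal positive charge on N2 and a formal negative charge on N6. The alkyne `[CH:8]#[C:4]CCOC(C)=O` has its triple bond between C8, which bears the terminal hydrogen, and C4, which carries a chain of two methylene groups ending in the ester group. Two bonds form: N3-C8 and N6-C4. No bond is drawn as broken: every atom pair joined on the left stays joined on the right. In the drawn product `CC(=O)OCC[c:4]1[cH:8][n:3](C)[n:2][n:6]1`, the atoms N3, N2, N6, C4 and C8 make up a ring of five atoms, with the methyl group on N3, the side chain on C4 and C8 between them. N2 lies between N3 and N6 in that ring, so the three nitrogen atoms remain in one unbroken row. The ring carries no formal charge. Open at this stage are the height of the path and the way the two new bonds share the change.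

Following the atoms along the path takes two conventions. The charges are IAO charges and the bond orders are of Wiberg's kind, in the IAO basis. What follows is electronic energy at B3LYP-D3(BJ)/def2-SVP in the gas phase, with each barrier counted from the complex of the two partners, wherever nothing else is named.

The atoms to watch are the pairs N3 and C8, and N6 and C4. The point at 25% of the stretch of the path in which the bonds change has an electronic energy at B3LYP-D3(BJ)/def2-SVP in the gas phase of 20.9 kcal/mol above the complex of the two partners, with 2.17 Å for N3-C8 (bond order 0.27), 2.25 Å for N6-C4 (0.25).

Where does the transition state lie? The transition state lies at 29% of the stretch of the path in which the bonds change. How high is that saddle point? The climb to it comes out as a 21.1 kcal/mol barrier in electronic energy above the complex of the two partners at B3LYP-D3(BJ)/def2-SVP in the gas phase. Beside it the calculation places a 24.2 kcal/mol barrier in electronic energy above the complex of the two partners at ωB97M-V/def2-TZVP//B3LYP-D3(BJ)/def2-SVP in the gas phase. Which of the two new bonds has come further at the transition state? At the transition state, N3-C8 and N6-C4 are about equally far along. How far along are the bond changes there? Judged by how far the bond changes have come at the transition state, 23% on average (under 40% early, over 60% late), the transition state is early; the per cent of the stretch says where it lies on the way, which is another measure.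

Do N3-C8 and N6-C4 change together or one after the other? Along the path N3-C8 and N6-C4 change together. Along the path the bonds change in one stage. For each bond on its own, N3-C8 is half changed at 51% of the stretch of the path in which the bonds change, and N6-C4 is half changed at 54% of that stretch.

The pairs N3 and C8, and N6 and C4, deserve one more look. The point at 99% of the stretch of the path in which the bonds change has an electronic energy at B3LYP-D3(BJ)/def2-SVP in the gas phase of 55.4 kcal/mol below the complex of the two partners, with 1.40 Å for N3-C8 (bond order 1.20), 1.39 Å for N6-C4 (1.26). The path goes on beyond the point at 99% of that stretch: the energy there is still 11.6 kcal/mol above the minimum at the product end of the path. For the whole step the calculation gives a reaction energy that comes to -67.0 kcal/mol in electronic energy between the minima at the two ends of the path at B3LYP-D3(BJ)/def2-SVP in the gas phase.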